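I read the structures before anything else. The reactant is `[H]/N=[C:7](\N)[O:8][C:5](O)=[C:1]=C`. C7 carries an imine nitrogen and an amino group, and its remaining bond goes to O8. O8 bridges C7 and C5. C5 bears a hydroxyl group and is double-bonded to C1. C1 is the middle carbon of a cumulated pair of double bonds, with a terminal methylene on its other side.

Now the product, `[H]/N=[C:7](\N)[C:1](=C)[C:5](O)=[O:8]`. C7 keeps both nitrogens. It sits on C1 now. O8 has only C5 as a neighbour and is drawn as a carbonyl oxygen, so C5 with its hydroxyl group is a carboxylic acid carbon. C1 keeps its double bond to the methylene.

I list the changes. C7-O8 breaks. C7-C1 forms. C5-C1 drops to a single bond. C5-O8 rises to a double bond. The four atoms C7, O8, C5 and C1 make a ring of four at the saddle point. I commit to that: one carbon group shifts from the oxygen end to the carbon end of a three-atom unit.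

What would one expect from the drawings alone? The forecaster reasoned that a shift inside so small a ring would get no help from orbital symmetry. It thought the saddle point should therefore be strongly polarised. The forecaster argued that the two nitrogens would let C7 take on cationic character once its bond to O8 loosens. It reasoned that the unit of O8, C5 and C1 could carry the negative charge. The forecaster pictured something like a tight ion pair inside the four-membered arrangement. It expected this charge separation to ease the barrier, while the absence of any solvent should keep it from getting small. The forecaster thought the cationic character of C7 would develop early, and that the new bond to C1 would have to wait for C1 to rehybridise. It therefore expected C7-O8 to be further along than C7-C1, with the oxygen contact stretched a good deal and the carbon contact still long.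

Now the geometry. How long are the two contacts? The calculation gives 1.70 Å for C7-O8 and 2.09 Å for C7-C1 at the transition state. On the breaking bond: the forecast of 1.95 Å for C7-O8 was 0.25 Å too long. On the forming bond: the forecast of 2.10 Å for C7-C1 was 0.01 Å too long, which counts as a hit.

How far has each come? I need a convention: charges are IAO charges and bond orders are Wiberg bond orders in the IAO basis, at B3LYP-D3(BJ)/def2-SVP on the data set's geometries. The calculation gives C7-O8 with a bond order of 0.52 at the transition state and C7-C1 with a bond order of 0.35. As shares of the change: C7-O8 has made 48% of its change in bond order, and C7-C1 has made 35% of its change in bond order. On the two changing bonds: the blind forecast that C7-O8 would be further along than C7-C1 at the transition state has the numbers leaning in its favour: they put C7-O8 ahead, though not by enough on every measure for a firm call. The other two ring bonds come out as C5-C1 with a bond order of 1.27 at the transition state and C5-O8 with a bond order of 1.33.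

Is there charge separation? The calculation puts a charge of 0.39 e on C7, with a charge of -0.38 e on O8 and a charge of -0.27 e on C1.

Where does the saddle point stand between the two sides? On average, the two forming and breaking bonds have made 41% of their change in bond order on average. By that measure, this is a central transition state.

Only now the energies. The convention: what follows is electronic energy at B3LYP-D3/TZVP in the gas phase wherever nothing else is named, with each barrier counted from the reactant as the data set optimised it on its own. Bond orders and charges are ours, at B3LYP-D3(BJ)/def2-SVP on the geometries of the RGD1 data set; the energies are that set's own, at B3LYP-D3/TZVP; the set assigned the saddle point to this reaction with a trained classifier, and it reports no path followed from it at a DFT level. The data set lists this step in the opposite direction: the side told here as the reactant is the one that it lists as the product, and the barrier told here is counted from the data set's own energies of the saddle point and of that side.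

How high is the climb? The calculation gives a barrier in electronic energy at B3LYP-D3/TZVP in the gas phase (above the reactant as the data set optimised it on its own) that comes to 44.3 kcal/mol. On the barrier: the blind forecast of 33.0 kcal/mol for the barrier in electronic energy at B3LYP-D3/TZVP in the gas phase (above the reactant as the data set optimised it on its own) was 11.3 kcal/mol too low.

How do the two sides compare? The calculation gives a reaction energy in electronic energy at B3LYP-D3/TZVP in the gas phase (between the molecules of the two sides, each as the data set optimised it on its own) that comes to -42.9 kcal/mol. For the way back, the calculation gives an 87.2 kcal/mol reverse barrier in electronic energy at B3LYP-D3/TZVP in the gas phase (above the product as the data set optimised it on its own).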